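Two new carbon-carbon bonds have to be made in `CNC(=O)/[CH:2]=[CH:9]/[CH:6]=[CH:5]/COC[CH:7]=[CH2:4]>>CNC(=O)[C@H:2]1[CH2:4][C@H:7]2COC[C@H:5]2[CH:6]=[CH:9]1`: C5-C7 forms, and C2-C4 forms. No bond breaks outright; the changes elsewhere are changes of order. Reading the drawn structures, C5-C6 drops to a single bond, C9-C2 drops to a single bond and C7-C4 drops to a single bond, while C6-C9 rises to a double bond. The step drawn here, read from left to right, is an intramolecular Diels-Alder reaction. The chain that joins C5 to C7 runs through two methylene carbons and one oxygen atom. The product carries a six-membered carbocycle fused to a five-membered ring holding that oxygen. At the saddle point the ring fusion is cis, and the carbonyl group on C2 is s-cis, with its oxygen on the same side of its bond to C2 as the double bond C9-C2.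

Even with the saddle point in hand, "the barrier" of this step leaves several things open. How high does the saddle point stand above the reactant? From which minimum does the count begin, for a step that involves one molecule? How far does the figure move when the same geometries are taken to other levels?

The setting, unless another is named: electronic energy, ωB97M-V/def2-TZVP//B3LYP-D3(BJ)/def2-SVP, the gas phase, with a barrier measured from the reactant at its lowest located minimum. The climb to the saddle point comes out as a barrier that comes to 25.5 kcal/mol above the reactant at its lowest located minimum, in electronic energy at ωB97M-V/def2-TZVP//B3LYP-D3(BJ)/def2-SVP in the gas phase. The step involves one molecule; the path itself offers a second starting point. On that count the saddle point stands at a barrier that comes to 21.6 kcal/mol above the minimum at the reactant end of the path, in electronic energy at ωB97M-V/def2-TZVP//B3LYP-D3(BJ)/def2-SVP in the gas phase. These are two numbers for one saddle point, each correct for its own zero.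

The next thing to vary is the level of theory, with the geometries left alone. With the saddle point and the minima on both sides kept as optimised at B3LYP-D3(BJ)/def2-SVP, the barrier in electronic energy above the reactant at its lowest located minimum in the gas phase comes to 21.4 kcal/mol at B3LYP-D3(BJ)/def2-SVP, 23.1 kcal/mol at B3LYP-D3(BJ)/def2-TZVP, 25.6 kcal/mol at ωB97X-D/6-311+G(d,p), 24.8 kcal/mol at ωB97X-D/def2-SVP and 25.5 kcal/mol at ωB97M-V/def2-TZVP. These figures describe the dependence on level and pass no judgement among the levels. Each can also be read as a shift against the level that produced the geometries. With B3LYP-D3(BJ)/def2-SVP as the reference, B3LYP-D3(BJ)/def2-TZVP//B3LYP-D3(BJ)/def2-SVP gives a barrier, counted from the reactant at its lowest located minimum, that is 1.7 kcal/mol higher, in electronic energy in the gas phase. Likewise, with B3LYP-D3(BJ)/def2-SVP as the reference, ωB97X-D/def2-SVP//B3LYP-D3(BJ)/def2-SVP gives a barrier, counted from the reactant at its lowest located minimum, that is 3.4 kcal/mol higher, in electronic energy in the gas phase. In the same way, with B3LYP-D3(BJ)/def2-SVP as the reference, ωB97X-D/6-311+G(d,p)//B3LYP-D3(BJ)/def2-SVP gives a barrier, counted from the reactant at its lowest located minimum, that is 4.2 kcal/mol higher, in electronic energy in the gas phase.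

What remains is where the step leads, from the open chain to the fused rings. The step carries a reaction energy of -40.2 kcal/mol between the minima at the two ends of the path, in electronic energy at ωB97M-V/def2-TZVP//B3LYP-D3(BJ)/def2-SVP in the gas phase. The same step carries a reaction energy of -35.8 kcal/mol between the minima at the two ends of the path, in electronic energy at B3LYP-D3(BJ)/def2-SVP in the gas phase.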